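`COC(=O)O[C:1]1=[CH:9][C@H:6](c2ccccc2)[N:7]=[N:8][CH2:5]1>>COC(=O)O[C:1](/[CH:9]=[CH:6]/c1ccccc1)=[CH2:5].[N:7]#[N:8]`

`F[C:1]1=[CH:9][C@@H:6](c2ccccc2)[N:7]=[N:8][CH2:5]1>>F[C:1](/[CH:9]=[CH:6]/c1ccccc1)=[CH2:5].[N:7]#[N:8]`

The two reactions shown share their class: either one, taken from left to right as drawn, is a retro-Diels-Alder loss of dinitrogen from a 3,6-dihydropyridazine to a diene.

The methoxycarbonyloxy member and the fluoro member share one ring skeleton on the left-hand side: six atoms in the order C1, C9, C6, N7, N8, C5, with a double bond between C1 and C9, a double bond between N7 and N8, a phenyl group on C6 and two hydrogens on C5. On the right-hand side of each stand two molecules: dinitrogen, made of N7 and N8, and an open-chain diene in which C5, C1, C9 and C6 form a chain that ends in the phenyl group. The bond changes are the same in both members. C6-N7 breaks and C5-N8 breaks, so the ring opens at two places and no nitrogen atom remains bonded to carbon. C1-C5 rises to a double bond, C6-C9 rises to a double bond, and C9-C1 drops to a single bond. N8-N7 rises to a triple bond. The one group that differs stands on C1: a methoxycarbonyloxy group, joined through an oxygen atom, in the methoxycarbonyloxy member, and a fluorine atom in the fluoro member. On the left-hand side, C1 is itself an atom whose bonds change, and it lies next to C5, which loses its bond to N8. On the right-hand side, the group is on C1, now the carbon with the double bond to C5 and the single bond to C9.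

Lower means further towards the negative; at 1.0 kcal/mol or less apart, two reaction energies are too close to call; the four reaction energies are electronic energies, computed at B3LYP-D3(BJ)/def2-SVP; in the solvent model no structure is relaxed again: reactants and products stand as optimised in the gas phase; for both members the reaction energy is taken between the separate, relaxed molecules of the two sides, right-hand side less left-hand side.

The methoxycarbonyloxy member's reaction energy in the gas phase amounts to -36.3 kcal/mol, the fluoro member's to -39.9 kcal/mol, so that the fluoro member lies 3.6 kcal/mol lower.

For the reaction energy in a conductor-like polarizable continuum model of toluene the calculation returns -34.8 kcal/mol for the methoxycarbonyloxy member and -38.6 kcal/mol for the fluoro member; the two differ by 3.8 kcal/mol, with the fluoro member the lower.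

The difference, the fluoro member's reaction energy less the methoxycarbonyloxy member's, is itself a reaction energy: that of a formal exchange, the fluoro member's reaction run forwards and the methoxycarbonyloxy member's run backwards.

The step from the gas phase to the conductor-like model of toluene changes the reaction energy of the methoxycarbonyloxy member by +1.5 kcal/mol and that of the fluoro member by +1.3 kcal/mol; the difference reads -3.6 kcal/mol in the gas phase and -3.8 kcal/mol in the conductor-like model of toluene and so changes by 0.2 kcal/mol.

For 315 pairs from 253 reactions of the class, by size, reaction energies shift by 1.7 kcal/mol in the median and differences change by 0.2 kcal/mol; eight in ten differences change by no more than 0.4 kcal/mol; a lower member can be named in the gas phase in 240 pairs: in the conductor-like model of toluene the same member is lower in 233, the other in none, and the call is too close in 7; this pair is part of that count.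

If the pair is a new one of this class, the difference in the gas phase is kept as the estimate in the conductor-like model of toluene, with 0.4 kcal/mol either way covering eight cases out of ten; the ranking is kept in 233 of 240 ranked pairs; one reaction energy alone shifts by 1.7 kcal/mol in the median, at least double the 0.2 kcal/mol of a difference; whether the continuum model is right in itself, these counts do not say.

For this pair the rule is off by 0.2 kcal/mol, a miss within the 0.4 kcal/mol that covers eight pairs in ten; in the gas phase as in the conductor-like model of toluene, the lower reaction energy belongs to the fluoro member.

How often such an estimate holds was counted on some computed cases of the class; for further cases it may hold less often.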